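`[Cl:1][C:3][Cl:2].[CH:6]#[CH:8]`

I start with the drawings. C3 carries two chlorines and nothing else: `[Cl:1][C:3][Cl:2]`. It meets a triple bond between C6 and C8. In the hydrogen member the partner is `[CH:6]#[CH:8]`. In the isopropyl member it is `[CH:6]#[C:8]C(C)C`. C6 keeps its hydrogen in both. The one change is the group on C8, and C8 is an atom that gains a bond. C3-C6 and C3-C8 form. C6-C8 is drawn triple on the left and double on the right. Each product is a three-membered ring with two chlorines on one corner.

What would anyone guess from that? The forecaster reasoned that the carbene would take electron density from the pi system of the triple bond. It reasoned that an alkyl group on C8 would make the alkyne a better donor. The forecaster judged that contact between the isopropyl group and the chlorines should be outweighed by that electronic help. It expected the isopropyl member to have the lower barrier. It also guessed a size for the gap between the two barriers.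

Unless something else is named, an energy here is an electronic energy at ωB97M-V/def2-TZVP on geometries from B3LYP-D3(BJ)/def2-SVP in the gas phase, and a barrier is counted from the separated molecules. On the direction, the blind forecast that the isopropyl member would have the lower barrier holds: the barrier in electronic energy above the separated molecules at ωB97M-V/def2-TZVP//B3LYP-D3(BJ)/def2-SVP in the gas phase for the isopropyl member, 2.5 kcal/mol, is lower than that for the hydrogen member, 6.8 kcal/mol. The blind forecast of 2.5 kcal/mol for the gap by which the isopropyl member would lie below the other, both barriers taken in electronic energy above the separated molecules at ωB97M-V/def2-TZVP//B3LYP-D3(BJ)/def2-SVP in the gas phase, came out 1.8 kcal/mol too small, which counts as a hit. With the isopropyl group on C8, the barrier in electronic energy above the separated molecules at ωB97M-V/def2-TZVP//B3LYP-D3(BJ)/def2-SVP in the gas phase of the isopropyl member lies 4.3 kcal/mol below that of the hydrogen member.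

Now I go to the two transition states. The charges are IAO charges and the bond orders are of Wiberg's kind, in the IAO basis, at B3LYP-D3(BJ)/def2-SVP. The transition state is early in both members.

The group stands on C8. The bond to ask about now is C3-C8. The two members are about the same in the share of its change in bond order that C3-C8 has made and the charge on C3, all at the transition state. I commit to that and move on to C3-C6, at the carbon that holds its hydrogen in both members. The share of its change in bond order that C3-C6 has made at the transition state of the hydrogen member, 30%, is larger than that at the transition state of the isopropyl member, 24%. Inside the isopropyl member I compare its two new bonds: at the transition state of the isopropyl member, C3-C8 and C3-C6 are about equally far along.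

Where does the step end? The reaction energy in electronic energy between the separate, relaxed molecules of the two sides at ωB97M-V/def2-TZVP//B3LYP-D3(BJ)/def2-SVP in the gas phase for the hydrogen member, -64.9 kcal/mol, is higher than that for the isopropyl member, -67.7 kcal/mol. A second pair of barriers comes next. The barrier in electronic energy above the separated molecules at B3LYP-D3(BJ)/def2-SVP in the gas phase for the hydrogen member, 1.1 kcal/mol, is higher than that for the isopropyl member, -2.2 kcal/mol.

Back to the transition states and the two carbons of the triple bond. C8 carries the group, so I take it now. The charge on C8 at the transition state of the hydrogen member, -0.16 e, is more negative than that at the transition state of the isopropyl member, 0.05 e. Then C6 gets its turn. The charge on C6 at the transition state of the hydrogen member, -0.13 e, is more positive than that at the transition state of the isopropyl member, -0.20 e.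

And the charge on C6 at the transition state, how does it go with the barrier?

In this pair the lower barrier in electronic energy above the separated molecules at ωB97M-V/def2-TZVP//B3LYP-D3(BJ)/def2-SVP in the gas phase goes with the more negative charge on C6 at the transition state.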